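The problem as it is set: the step `N[C:3](=O)[O:4][C@@H:2]1N[O:8]1>>N[C:3](=O)[O:8]N[CH:2]=[O:4]` turns the three-membered ring compound `NC(=O)O[C@@H]1NO1` into the open-chain product `NC(=O)ONC=O`. How high is the barrier, and how long are the three forming and breaking bonds at the transition state? For the convention of the answer, the level is B3LYP-D3/TZVP in the gas phase and the energies are given in electronic energy, unless something else is named; a barrier is counted from the reactant as the data set optimised it on its own. The RGD1 data set gives the energies, at B3LYP-D3/TZVP; ours, on the set's geometries, are the bond orders and charges, at B3LYP-D3(BJ)/def2-SVP; the set assigned the saddle point to this reaction with a trained classifier, and it reports no path followed from it at a DFT level. The data set lists this step in the opposite direction: the side told here as the reactant is the one that it lists as the product, and the barrier told here is counted from the data set's own energies of the saddle point and of that side.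

What has to be known before anything else? Which bonds change. In the reactant C2 carries two oxygens: O4, which ties it to the carbamoyl carbon C3, and O8, which sits with C2 and a nitrogen in the three-membered ring. In the product O8 is bonded to C3 and to the nitrogen, and O4 is the oxygen of a formyl group on C2. So C2-O8 breaks, C3-O4 breaks, C3-O8 forms, and C2-O4 rises to a double bond. The carbamoyl group changes hands from one oxygen to the other, and the small ring is gone.

What kind of transition state does that require? The reacting atoms C2, O4, C3 and O8 form a ring of four atoms.

What would one say about the height of it from the structures alone? The forecaster reasoned that a four-membered cyclic arrangement would be cramped and costly. It reasoned that the opening of the small ring should give some of that cost back. It thought that the amino group on C3 would support the partly cationic carbon between two weakly bound oxygens, and that the ring nitrogen would ease the loss of O8 from C2. The forecaster concluded that the barrier should come below that of a bare four-centre acyl shift.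

For the climb the calculation gives a barrier of 41.6 kcal/mol in electronic energy at B3LYP-D3/TZVP in the gas phase (above the reactant as the data set optimised it on its own). On the barrier: the blind forecast of 35.0 kcal/mol for the barrier in electronic energy at B3LYP-D3/TZVP in the gas phase (above the reactant as the data set optimised it on its own) came out 6.6 kcal/mol too low.

What does the other side of the saddle point look like in energy? The calculation gives a reaction energy in electronic energy at B3LYP-D3/TZVP in the gas phase (between the molecules of the two sides, each as the data set optimised it on its own) that comes to -28.0 kcal/mol. For the way back it gives a reverse barrier of 69.6 kcal/mol in electronic energy at B3LYP-D3/TZVP in the gas phase (above the product as the data set optimised it on its own).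

Now the geometry. The forecaster expected the ring bond to be stretched at the saddle point while the new bond to C3 would still be long. It pictured the ring opening as running slightly ahead of the acyl transfer.

The saddle point of the calculation shows lengths of 1.59 Å for C2-O8 and 1.94 Å for C3-O4 and 1.89 Å for C3-O8 at the transition state. On the ring bond: the forecast of 1.85 Å for C2-O8 came out 0.26 Å too long. On the new bond: the forecast of 1.95 Å for C3-O8 came out 0.06 Å too long, which counts as a hit.

Lengths alone do not say how far a bond has changed, so a second yardstick is needed. Its definition: the bond orders are of Wiberg's kind, in the IAO basis and the charges are IAO charges, at B3LYP-D3(BJ)/def2-SVP on the data set's geometries. By that yardstick C2-O8 has made 36% of its change in bond order at the transition state, and C3-O8 has made 37% of its change in bond order. For the old bond of the carbamoyl carbon, C3-O4 has made 66% of its change in bond order. Setting the two breaking bonds side by side, C3-O4 is further along than C2-O8 at the transition state. By these bond orders, the forecaster's guess that the ring opening would run slightly ahead of the acyl transfer did not hold. Around C3, at the transition state, C3-O8 is less advanced than C3-O4. For the two bonds of O8, C3-O8 and C2-O8 are about equally far along at the transition state. The fourth bond of the ring appears as C2-O4 with a bond order of 1.33 at the transition state.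

Where does the saddle point stand between the two sides? By the bond orders on average the three forming and breaking bonds stand at 47% of their change in bond order, and the transition state is central.

Does C3 carry positive charge there? The calculation gives C3 with a charge of 0.57 e at the transition state, flanked by O4 with a charge of -0.53 e and O8 with a charge of -0.32 e.

In short: a barrier of 41.6 kcal/mol in electronic energy at B3LYP-D3/TZVP in the gas phase (above the reactant as the data set optimised it on its own); C2-O8 at 1.59 Å and C3-O4 at 1.94 Å and C3-O8 at 1.89 Å at the transition state.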